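Question: how does the computed barrier of the allyl shift in `C=CCOc1ccccc1OC(F)(F)F` depend on the level at which the energy is evaluated?

Begin with the structures as drawn, `FC(F)(F)Oc1c[cH:9][cH:8][cH:7][c:2]1[O:1][CH2:3][CH:10]=[CH2:11]>>FC(F)(F)OC1=C[CH:9]=[CH:8][C@@H:7]([CH2:11][CH:10]=[CH2:3])[C:2]1=[O:1]`. The reactant is a benzene ring that carries two oxygen substituents on neighbouring carbons. One is the allyloxy group, in which O1 joins the ring carbon C2 to the methylene C3, and C3 is followed by the vinyl carbons C10 and C11. The other is the trifluoromethoxy group, which sits on the ring carbon next to C2 and takes no part in the bond changes. On the opposite side of C2 stands C7, a ring carbon that bears a hydrogen.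

In the product `[CH2:3]=[CH:10][CH2:11][C@@H:7]1[CH:8]=[CH:9]C=C(OC(F)(F)F)[C:2]1=[O:1]` the allyl chain is attached to C7 through C11, and O1 is a carbonyl oxygen. So C7-C11 forms and O1-C3 breaks. C2-O1 rises to a double bond, as does C3-C10, while C10-C11 drops to a single bond. C7 becomes a carbon with four single bonds, and the two remaining double bonds of the ring are drawn in new positions, one of them at C8-C9.

At the saddle point the atoms O1, C2, C7, C11, C10 and C3 form a six-membered ring in a chair shape, and the change at C8-C9 lies outside that ring. The saddle point and the minima on both sides were optimised at B3LYP-D3(BJ)/def2-SVP in the gas phase; each other level is a single point on those geometries.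

Two things are open. How high is the barrier at each level? By how much does each of the other levels differ from the geometry's own?

A convention comes before the energies: unless something else is named, an energy here is an electronic energy at B3LYP-D3(BJ)/def2-SVP in the gas phase, and a barrier is counted from the reactant at its lowest located minimum. For the barrier, on the geometries optimised at B3LYP-D3(BJ)/def2-SVP, the saddle point's and those of the minima on both sides, the barrier in electronic energy above the reactant at its lowest located minimum in the gas phase comes to 32.9 kcal/mol at B3LYP-D3(BJ)/def2-SVP, 30.5 kcal/mol at B3LYP-D3(BJ)/6-31G(d) and 41.3 kcal/mol at M06-2X/def2-TZVP.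

The reaction energies come next. The geometry's own level yields a reaction energy of 12.9 kcal/mol in electronic energy between the separate, relaxed molecules of the two sides at B3LYP-D3(BJ)/def2-SVP in the gas phase. With the other basis set the calculation finds a reaction energy of 11.4 kcal/mol in electronic energy between the separate, relaxed molecules of the two sides at B3LYP-D3(BJ)/6-31G(d)//B3LYP-D3(BJ)/def2-SVP in the gas phase. The third level has a reaction energy of 14.5 kcal/mol in electronic energy between the separate, relaxed molecules of the two sides at M06-2X/def2-TZVP//B3LYP-D3(BJ)/def2-SVP in the gas phase.

Now the shifts, in the same order of levels. For the second level, going from B3LYP-D3(BJ)/def2-SVP to B3LYP-D3(BJ)/6-31G(d)//B3LYP-D3(BJ)/def2-SVP, in electronic energy in the gas phase, lowers the barrier, counted from the reactant at its lowest located minimum, by 2.4 kcal/mol. For the third, going from B3LYP-D3(BJ)/def2-SVP to M06-2X/def2-TZVP//B3LYP-D3(BJ)/def2-SVP, in electronic energy in the gas phase, raises the barrier, counted from the reactant at its lowest located minimum, by 8.4 kcal/mol.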